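The bonds to be made and broken can be read off the named atoms of `c1cc([C:9](c2ccncc2)=[O+:3][O-:7])ccn1.C[OH:1]>>C[O:1][C:9](c1ccncc1)(c1ccncc1)[O:3][OH:7]`. The step drawn here, read from left to right, is an addition of the O-H bond of a single water or alcohol molecule across a carbonyl oxide, computed in the gas phase.

Two bonds form, C9-O1 and O7-H1, and one breaks, O1-H1. C9-O3, double on the left, drops to a single bond. The left side holds two molecules. The carbonyl oxide is built on a chain of three atoms, C9, O3 and O7. O3 in the middle of that chain carries a formal positive charge, and O7 at its end carries a formal negative charge. C9 bears two identical pyridine rings, each attached through the ring carbon opposite the ring nitrogen. The partner is methanol, in which O1 carries a methyl group and H1. The right side holds one molecule, with no formal charges anywhere in it. C9 is now a saturated carbon with four single bonds, and the new one ties it to the methoxy group, whose oxygen is O1. With two like rings on it, C9 is no stereocentre in the product. The chain from C9 through O3 now ends at O7 with H1 attached, a hydroperoxy group.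

A reaction energy here is the product side's energy less the reactant side's, taken between the separate, relaxed molecules of the two sides; the geometries, the harmonic frequencies and the energies all come from one level, B3LYP-D3(BJ)/def2-SVP in the gas phase; in this class two molecules become one; free energies are for ideal gases at 298.15 K, each species at 1 atm. In electronic energy the reaction energy is -43.9 kcal/mol, in free energy -29.7 kcal/mol: this step's correction comes to +14.2 kcal/mol. By itself the entropy term is +12.1 kcal/mol: of two molecules' translation and rotation only one molecule's is left in the product; the remaining +2.1 kcal/mol of the correction comes from zero-point energy and thermal enthalpy. Across all classes, over 22,021 computed steps in which two molecules become one (none larger than 28 non-hydrogen atoms), around a median of +18.1 kcal/mol, four in five of the corrections lie from +16.1 kcal/mol to +19.7 kcal/mol; for a similar step of a class not counted here: add 18.1 kcal/mol to its electronic reaction energy; margin 2.0 kcal/mol. That count is mostly of cycloadditions, though, and a whole class of any kind can lie outside its margin, often at about 15 kcal/mol. Within the class, over 95 counted steps, the correction has its median at +15.4 kcal/mol; +13.6 kcal/mol to +16.6 kcal/mol holds four of five; this step lies inside that range. Knowing the class sharpens the estimate: add 15.4 kcal/mol to the electronic reaction energy of a further step to reach the one in free energy, margin 1.8 kcal/mol (how far that range reaches from its median); what the margin covers is the correction's spread, not the error of a reaction energy. For this step the count of molecules alone leads to -25.8 kcal/mol, the calculation to -29.7 kcal/mol: a gap of 3.9 kcal/mol, outside the count's margin of 2.0 kcal/mol. The class's rule, worked likewise: -43.9 kcal/mol plus 15.4 kcal/mol gives -28.5 kcal/mol, 1.2 kcal/mol from the computed -29.7 kcal/mol, inside the class's margin of 1.8 kcal/mol; of the two the class's rule lands nearer.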